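`O=S(=O)(c1ccccc1)[CH:8]=[N+:1]=[N-:4].c1coc([C:6]#[CH:9])n1`

A phenylsulfonyl group and a single hydrogen sit on the reacting carbon C8 in the reaction as drawn: `O=S(=O)(c1ccccc1)[CH:8]=[N+:1]=[N-:4].c1coc([C:6]#[CH:9])n1>>O=S(=O)(c1ccccc1)[C@@H:8]1[N:1]=[N:4][C:6](c2ncco2)=[CH:9]1`. C8 is the carbon of a diazo compound, joined to the central nitrogen N1, which is in turn joined to the terminal nitrogen N4. N1 carries the formal positive charge and N4 the formal negative charge. The partner molecule is an oxazole with an ethynyl group on the ring carbon that lies between the ring oxygen and the ring nitrogen. Of the two alkyne carbons, C6 bears the oxazole ring and C9 is the terminal carbon, with its hydrogen. Two bonds form and none breaks: the terminal nitrogen N4 bonds to the substituted carbon C6, and the diazo carbon C8 bonds to the terminal carbon C9. In the same step C8-N1 drops to a single bond, and the triple bond C6-C9 becomes a double bond. The product holds a new ring of five atoms. C8 now has four single bonds and is the stereocentre of the product.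

This reaction's class has a card (a summary in numbers, counted over reactions of one class), which rests on 48 reactions of our own computing; each is, as drawn, a 1,3-dipolar cycloaddition of a diazo compound to an alkyne; without exception they pair a diazo compound with a terminal alkyne; for each the path counted is the one that bonds the substituted carbon of the alkyne to the nitrogen end of the dipole. From member to member of the card the group on the diazo carbon and the group on the triple bond change; as drawn they differ in nothing else. The setting: electronic energy, ωB97M-V/def2-TZVP//B3LYP-D3(BJ)/def2-SVP, the gas phase; a barrier is measured from the separated molecules. The card's barriers: median 15.1 kcal/mol; eight in ten from 11.1 kcal/mol to 18.4 kcal/mol. As an estimate for a member left out, the median of the others has a mean absolute error of 2.2 kcal/mol; for 44% of the members it lies within two kcal/mol. Without this reaction in the count the card's median, its estimate, is 15.1 kcal/mol. Calculated, this reaction's barrier is 15.3 kcal/mol. Against the card's middle eight tenths this barrier lies inside the span. The estimate is 0.2 kcal/mol too low; this miss is smaller than the card's mean error, 2.2 kcal/mol. At the saddle point, C8-C9 spans 2.15 Å to 2.25 Å over the card's middle eight tenths, is estimated at 2.21 Å and calculated at 2.14 Å; N4-C6 spans 2.30 Å to 2.54 Å over the card's middle eight tenths, is estimated at 2.38 Å and calculated at 2.51 Å.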